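Bonds to make in `COC(=O)[C:4](C#N)=[N+:5]=[N-:7].O=[N+]([O-])[CH:3]=[CH2:2]>>COC(=O)[C@:4]1(C#N)[N:5]=[N:7][CH2:2][C@@H:3]1[N+](=O)[O-]`: C4-C3 and N7-C2. As drawn, from left to right, this step is a 1,3-dipolar cycloaddition of a diazo compound to an alkene. Start with the diazo compound. C4 carries a methyl ester group and a cyano group and has no hydrogen; it is double-bonded to N5, which bears the formal plus charge and is double-bonded in turn to N7, the terminal nitrogen, with the formal minus charge. Next, the alkene: C3 bears a nitro group and one hydrogen, and C2 is a methylene end, double-bonded to C3. The product side is one molecule, with a ring of five atoms running C4, N5, N7, C2, C3. The new bond C4-C3 joins the diazo carbon to the nitro-bearing carbon, and the new bond N7-C2 joins the terminal nitrogen to the methylene end. No bond is lost outright. C4-N5 drops to a single bond, and C3-C2 drops to a single bond. In the ring, N5 and N7 are formally neutral and joined by a double bond. C4 and C3 are stereocentres in the product, each drawn with a defined configuration. The comparison is of electronic energies in the gas phase; one set of geometries, optimised at B3LYP-D3(BJ)/def2-SVP, serves both levels; a reaction energy is the difference between the separate, relaxed molecules of the two sides. At B3LYP-D3(BJ)/def2-SVP this step's reaction energy is -19.2 kcal/mol; at ωB97M-V/def2-TZVP it is -23.7 kcal/mol; the shift is -4.5 kcal/mol. In this class, with 719 steps counted, the median shift is -5.9 kcal/mol, with eight of ten between -7.4 kcal/mol and -4.4 kcal/mol; this step is among those counted and lies inside that span. As to a further step of the class, the class's rule gives its reaction energy at ωB97M-V/def2-TZVP as the one at B3LYP-D3(BJ)/def2-SVP less 5.9 kcal/mol, usually to within 1.5 kcal/mol, as far as that span reaches from the median; it is the shift's spread that the margin measures: how near either level comes to the true value is another matter. This step by the rule: -19.2 kcal/mol less 5.9 kcal/mol comes to -25.1 kcal/mol, where ωB97M-V/def2-TZVP gives -23.7 kcal/mol; the difference, 1.4 kcal/mol, is inside the margin.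

How often such an estimate holds was counted on some computed cases of the class; for further cases it may hold less often.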